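`O=C1NC[C@H:8]2C[N:1]12>>O=C1NC[C-:8]2C[NH+:1]12` is the first reaction, and three of its atoms are named here. N1 is a ring nitrogen with three bonds to carbon and none to hydrogen: one goes to a carbonyl carbon, one to C8 and one to a methylene group. C8 is a stereocentre, a carbon that holds N1, two methylene groups and the hydrogen H8. H8 is the single hydrogen on that carbon. The molecule is bicyclic. A five-membered ring holds a carbonyl carbon between two nitrogens, a cyclic urea, and it shares one edge with a three-membered ring made of one nitrogen and two carbons. N1 and C8 are the two ends of the shared edge, and the second urea nitrogen keeps one hydrogen of its own. Two bonds change. C8-H8 breaks and N1-H8 forms: the hydrogen passes from a carbon to the nitrogen directly bonded to it, and the bonds of the two rings are drawn on the right of the arrow where they were on the left. In the product, `O=C1NC[C-:8]2C[NH+:1]12`, N1 has four bonds and a positive formal charge, C8 has three bonds and a negative one, and the mark of the stereocentre is gone. The charges stand on neighbouring atoms, and the molecule as a whole is neutral.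

`C/[CH:7]=[C:3](/[C:2](N)=N/N)[NH2:10]>>C[CH:7](/[C:2](N)=N/N)[C-:3]=[NH2+:10]` is the second reaction, with four named atoms in an open chain. C7 is an alkene carbon that bears a methyl group and one hydrogen. C3 is its partner in the double bond and bears two groups, the amino nitrogen N10 and the carbon C2. N10 is a primary amino nitrogen with two hydrogens. C2 holds an amino group of its own and a double bond to a nitrogen, which in turn carries a further amino group. No ring is drawn on either side of the arrow. C2-C3 breaks and C2-C7 forms: C2 passes, with everything attached to it, from one alkene carbon to the other. C3-C7 drops to a single bond. C3-N10 rises to a double bond. In the product, `C[CH:7](/[C:2](N)=N/N)[C-:3]=[NH2+:10]`, C7 is a saturated carbon with four different neighbours, namely the methyl carbon, its hydrogen, C2 and C3. C3 is left with two neighbours and a negative formal charge, and N10 keeps its two hydrogens and takes a positive one. At the computed saddle point three of the four named atoms form a ring, and one of the changing bonds lies outside it.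

Set side by side, the drawings show several common features. Each reaction moves one group from an atom to the atom next to it. Each leaves a neutral molecule with a negative formal charge on carbon beside a positive one on nitrogen, and each keeps every atom of its reactant. The drawings part in many respects, and the list below is a selection. One molecule is bicyclic and contains a carbonyl group; the other is a chain of carbon, nitrogen and hydrogen alone. One migrating atom is a hydrogen that arrives at nitrogen; the other is a carbon with three nitrogens in its train that arrives at carbon. One reaction redraws no bond between heavy atoms; the other redraws four. From the lists of changing bonds, in the first reaction a hydrogen is among the atoms whose bonds form or break, in the second reaction none is; both start from one molecule and end as one.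

The level is ωB97M-V/def2-TZVP on geometries from B3LYP-D3(BJ)/def2-SVP in the gas phase throughout; each barrier is counted from the minimum at the reactant end of the path. Temperature 298.15 K; zero-point and thermal terms from a frequency calculation at B3LYP-D3(BJ)/def2-SVP. From electronic energy to free energy, the first reaction's barrier in kcal/mol reads 67.8 (electronic energy), 64.6 (zero-point energy added), 64.6 (enthalpy), 64.6 (free energy, harmonic, 1 atm), 64.6 (free energy, low modes after Grimme, 1 M). The barrier of the second reaction, kind by kind, in kcal/mol: 67.5 (electronic energy), 65.7 (with zero-point energy), 65.5 (enthalpy), 66.2 (free energy, harmonic, 1 atm), 66.0 (free energy, low modes after Grimme, 1 M). A move of the standard state from 1 atm to 1 M changes neither free-energy barrier: one species goes in and one saddle point comes out in each reaction. The low modes' treatment after Grimme moves the first reaction's barrier by 0.0 and the second's by -0.2 kcal/mol in the last step, apart from the standard state.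

For the hydrogen shift and the carbon shift side by side, the two barriers, within 1.0 kcal/mol of each other in electronic energy, lie 1.4 kcal/mol apart in free energy (low modes after Grimme, 1 M), the second reaction's the higher. In the urea and in the chain in turn, zero-point energy shifts the first reaction's barrier by -3.2 and the second reaction's by -1.8 kcal/mol; 1.4 kcal/mol lies between the two steps, and the lower one is the first reaction's. Six bonds to hydrogen are drawn in the bicyclic reactant: one on the unlabelled urea nitrogen, two on each methylene group, and C8-H8, the one that breaks. Ten are drawn in the open-chain reactant: three on the methyl group, one on C7, two on N10 and two on each of the other amino groups. Counted in the calculation, above 2,500 cm-1 the first reaction has six modes in the reactant and five at the saddle point, the second ten and ten; in both the first count equals the number of bonds to hydrogen atoms. With C8-H8 the bond that breaks, the modes above 2,500 cm-1 move the first reaction's barrier by -4.6 and the second's by -0.1 kcal/mol: the first reaction's part is the lower by 4.5 kcal/mol; all other modes together move the first's by +1.4 and the second's by -1.7 kcal/mol. As in 79 of 100 pairs of this kind, the reaction with a hydrogen among the atoms whose bonds form or break has the lower zero-point step. In the first reaction the bond to hydrogen that is being broken has lost its stiff stretch at the saddle point: that motion has become the way over the barrier; half a quantum of a stretch near 3,000 cm-1, some 4 kcal/mol, is no longer there to be paid. For the hydrogen shift in the bicyclic urea, -3.2 kcal/mol is the first reaction's zero-point step; the 624 reactions from one molecule, where a hydrogen goes from carbon to nitrogen, have a median of -3.9, with the first tenth at -4.9 and the last at -3.1 kcal/mol: it lies between the two tenths. In the carbon shift along the open chain, -1.8 kcal/mol is the second reaction's zero-point step; the 665 reactions from one molecule with no hydrogen among the atoms whose bonds form or break, whose changing bonds close a ring of three, have a median of -1.8, with the first tenth at -2.6 and the last at -1.0 kcal/mol: it lies between the two tenths.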